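Notes to self on the nitrogen loss from `CCOC(=O)CC(=O)C=[N+]=[N-]`. What the forecaster could see: the drawn structures, the list of bonds that change, the method and the medium. What it could not see: any energy, any length, any bond order from the calculation.

Reading the structures first. The labelled reaction is `CCOC(=O)[CH2:9][C:5](=O)[CH:2]=[N+:4]=[N-:7]>>CCOC(=O)[CH2:9][CH:2]=[C:5]=O.[N:4]#[N:7]`. C2 is the diazo carbon, bonded to N4 and to the ketone carbon C5. C9 is the methylene carbon between C5 and the ester group. On the way to `CCOC(=O)[CH2:9][CH:2]=[C:5]=O` and `[N:4]#[N:7]`, C2-N4 breaks, C9-C5 breaks, and C9-C2 forms, so the methylene carbon moves over from C5 to C2 and C5 ends up as the middle carbon of the ketene unit.

The forecast, retold. The forecaster reasoned that nitrogen leaves readily and that its departure would leave C2 short of electrons, a gap the migrating carbon would fill. It thought the ester would give the migrating carbon no real help, since it is not conjugated with the breaking bond. The forecaster argued that conjugation of the diazo carbon with the ketone should steady the starting material and so should make the carbon-nitrogen cleavage costlier. From this the forecaster inferred a thermal barrier of the kind it thought usual for such rearrangements without light. On geometry, the forecaster expected nitrogen to be expelled to a great extent before C9 could bond to C2, so C2-N4 should be clearly stretched at the saddle point. C9-C5 was expected to be only slightly lengthened. The forecaster judged that the skeleton would still look like the diazoketone, so the transition state should be early.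

Now the calculation, geometry first. At the start of the path the optimised structure has C2-N4 measuring 1.31 Å at the reactant end of the path, and at the top it has C2-N4 measuring 2.21 Å at the transition state. On that distance, the forecast of 1.95 Å for C2-N4 is 0.26 Å shorter than the calculated value. For the migrating carbon's old bond the path begins with C9-C5 measuring 1.54 Å at the reactant end of the path and reaches C9-C5 measuring 1.65 Å at the transition state. The forecast of 1.65 Å for C9-C5 is exactly the calculated value and counts as a hit. The new contact is there too, with C9-C2 measuring 2.24 Å.

How far has each bond come? A convention for this: charges are IAO charges and bond orders are Wiberg bond orders in the IAO basis, at B3LYP-D3(BJ)/def2-SVP. In those terms C2-N4 has made 85% of its change in bond order at the transition state, while C9-C5 has made 23% of its change in bond order and C9-C2 has made 20% of its change in bond order. Over all three, the three forming and breaking bonds have made 43% of their change in bond order on average. As for where the saddle point sits, the blind forecast that the transition state would be early does not hold: the saddle point is central.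

Finally the height. The convention for energies: unless something else is named, an energy here is an electronic energy at B3LYP-D3(BJ)/def2-TZVP on geometries from B3LYP-D3(BJ)/def2-SVP in the gas phase, and a barrier is counted from the reactant at its lowest located minimum. The climb comes out as a barrier of 41.6 kcal/mol in electronic energy above the reactant at its lowest located minimum at B3LYP-D3(BJ)/def2-TZVP//B3LYP-D3(BJ)/def2-SVP in the gas phase. Against this number, the blind forecast of 30.0 kcal/mol for the barrier in electronic energy above the reactant at its lowest located minimum at B3LYP-D3(BJ)/def2-TZVP//B3LYP-D3(BJ)/def2-SVP in the gas phase lies 11.6 kcal/mol under the calculated value.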